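Problem: for the step `[CH3:1][NH:8][OH:7].C[N:3]=[O:2]>>[NH:8]=[CH2:1].C[N@@H+:3]([O-:2])[OH:7]`, how high is the barrier, and how long are the four forming and breaking bonds at the transition state? The convention of the answer is this: what follows is electronic energy at B3LYP-D3/TZVP in the gas phase wherever nothing else is named, with each barrier counted from the separate reactants, each as the data set optimised it on its own. The energies are the RGD1 data set's own, at B3LYP-D3/TZVP; the set assigned the saddle point to this reaction with a trained classifier and reports no path followed from it at a DFT level; bond orders and charges are ours, at B3LYP-D3(BJ)/def2-SVP on the data set's geometries.

Solution. Read the structures before anything else. The reactant `[CH3:1][NH:8][OH:7]` carries a methyl group and a hydroxyl group on N8. The reactant `C[N:3]=[O:2]` has a methyl group on N3, which is doubly bonded to O2. On the product side stand `[CH2:1]=[NH:8]` and `C[N@@H+:3]([O-:2])[OH:7]`. In the second product N3 holds four substituents: its methyl group, the former H1, O2 and the hydroxyl oxygen O7. Four bonds therefore change as drawn. C1-H1 breaks and N8-O7 breaks, while H1-N3 forms and O7-N3 forms. N3-O2 drops to a single bond, with a formal positive charge on N3 and a formal negative charge on O2. C1-N8 rises to a double bond. Both transferred groups arrive at the same atom, so the reacting atoms C1, H1, N3, O7 and N8 close a ring of five at the saddle point.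

How high should the barrier be? The forecaster argued that the hydrogen on C1 is not acidic and that N3 is only a weak base. The forecaster thought the handing over of a hydroxyl oxygen from one nitrogen to another an unusual transfer, which would need both bond changes to mesh in one ring. It reasoned that the charge-separated product would be costly without a solvent, so the transition state should carry much of that separation. The forecaster concluded that the climb should be steep. It expected a product-like saddle point, with H1 largely bound to N3 and with N8-O7 stretched beyond a normal single bond.

For the climb the calculation gives a 45.1 kcal/mol barrier in electronic energy at B3LYP-D3/TZVP in the gas phase (above the separate reactants, each as the data set optimised it on its own). On that point, the blind forecast of 57.0 kcal/mol for the barrier in electronic energy at B3LYP-D3/TZVP in the gas phase (above the separate reactants, each as the data set optimised it on its own) came out 11.9 kcal/mol too high. For the balance of the two sides the calculation gives a reaction energy of -1.5 kcal/mol in electronic energy at B3LYP-D3/TZVP in the gas phase (between the molecules of the two sides, each as the data set optimised it on its own). The way back has a 46.6 kcal/mol reverse barrier in electronic energy at B3LYP-D3/TZVP in the gas phase (above the separate products, each as the data set optimised it on its own).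

Next comes the geometry of the five-membered ring. For the hydrogen transfer the calculation gives a C1-H1 distance of 1.27 Å at the transition state and an H1-N3 distance of 1.43 Å. On the new bond to hydrogen, the forecast of 1.32 Å for H1-N3 came out 0.11 Å too short, which counts as a hit. For the oxygen transfer the calculation gives an N8-O7 distance of 2.03 Å and an O7-N3 distance of 2.06 Å. On the bond that the hydroxyl group gives up, the forecast of 1.95 Å for N8-O7 came out 0.08 Å too short, which counts as a hit.

How far has each bond come? A word on the measures: the bond orders are of Wiberg's kind, in the IAO basis and the charges are IAO charges, at B3LYP-D3(BJ)/def2-SVP on the data set's geometries. At N3 the two new bonds can be set side by side: the bond order of H1-N3 at the transition state, 0.34, and that of O7-N3, 0.33, are about the same. The two bonds that are given up show a C1-H1 bond order of 0.52 at the transition state and an N8-O7 bond order of 0.47. As shares of the change, on average the four forming and breaking bonds stand at 45% of their change in bond order, and the transition state is central. That is earlier than the expected product-like saddle point, and the guess that H1 would be largely bound to N3 did not hold. The calculation also gives a synchronicity of 0.95 at the transition state. The two bonds that change only in order show an N3-O2 bond order of 1.73 at the transition state and a C1-N8 bond order of 1.37. On the separation of charge, the calculation puts O7 with a charge of -0.62 e and N3 with a charge of 0.23 e.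

Answer: a barrier of 45.1 kcal/mol in electronic energy at B3LYP-D3/TZVP in the gas phase (above the separate reactants, each as the data set optimised it on its own); H1-N3 at 1.43 Å and O7-N3 at 2.06 Å and C1-H1 at 1.27 Å and N8-O7 at 2.03 Å at the transition state. A second calculation, at the more reliable ωB97M-V/def2-TZVP//B3LYP-D3(BJ)/def2-SVP and with each molecule at its lowest located minimum, gives this step a forward barrier of 59.0 kcal/mol.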